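Which bonds have to be made and broken in `O=[C:4]=[CH2:9].CC(C)(C)[CH:7]=[C:5]=O>>CC(C)(C)[C@H:7]1[C:4](=O)[CH2:9][C:5]1=O`?

The step drawn here, read from left to right, is a [2+2] cycloaddition of two ketenes to a cyclobutane-1,3-dione.

The bonds to be made are C9-C5 and C4-C7. Neither double bond of the two ketenes breaks outright: C9-C4 drops to a single bond, and C7-C5 drops to a single bond.

What do the reacting atoms carry in the two molecules? The molecule `[CH2:9]=[C:4]=O` is the parent ketene: C4 bears the oxygen, and C9 is a methylene end with two hydrogens. The molecule `CC(C)(C)[CH:7]=[C:5]=O` has the same skeleton with one substituent: C5 bears the oxygen, and C7 carries a tert-butyl group and one hydrogen.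

What stands at each atom of the product `CC(C)(C)[CH:7]1[C:4](=O)[CH2:9][C:5]1=O`? Its ring has four carbons, joined in the order C7, C4, C9, C5. The carbonyl carbons C4 and C5 stand opposite each other, with the methylene carbon C9 between them on one side and C7, with its tert-butyl group and hydrogen, on the other.

The structures are the gas-phase ones throughout, and a solvent model is laid on them in single-point calculations; one level serves throughout, B3LYP-D3(BJ)/def2-SVP, and the energies are electronic; a barrier is counted from the separated molecules.

For this step the calculation gives a barrier of 16.1 kcal/mol in the gas phase and of 13.7 kcal/mol in a conductor-like polarizable continuum model of toluene; the shift with the change of medium is -2.4 kcal/mol.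

Looking at all 51 counted steps of this class, the shifts centre on a median of -2.5 kcal/mol, with eight of ten inside -3.5 kcal/mol to -1.7 kcal/mol; this step is not one of the counted; it lies within that span.

When a further step of the class is taken up, the barrier in the conductor-like model of toluene is estimated as the one in the gas phase less 2.5 kcal/mol, plus or minus 1.0 kcal/mol, the span's greatest distance from the median; the margin is on the shift alone, not on how true the continuum model is.

Taking this step as the case, 16.1 kcal/mol less 2.5 kcal/mol is 13.6 kcal/mol; computed in the conductor-like model of toluene, the barrier is 13.7 kcal/mol; the two lie 0.1 kcal/mol apart, inside the margin; with nothing taken off the gap would be 2.4 kcal/mol.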